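`CC(=O)OC[Si:5](C)(C)[N:3](C)[C:8](C)=[O:9]>>CC(=O)OC[Si:5](C)(C)[O:9]/[C:8](C)=[N:3]/C`

`C[C:8](=[O:9])[N:3](C)[Si:5](C)(C)c1ccoc1>>C/[C:8]([O:9][Si:5](C)(C)c1ccoc1)=[N:3]\C`

Each of the two reactions drawn here, read from left to right, is a 1,3-shift of a silyl group from nitrogen to oxygen.

One swap separates the two structures: the group on Si5. The acetoxymethyl member has an acetoxymethyl group there, the 3-furyl member a 3-furyl group. Everything else is shared. Each reactant is an acetamide: C8 is the carbonyl carbon, double-bonded to O9 and carrying a methyl group, and the amide nitrogen N3 holds a methyl group plus the silyl group. Si5 has four substituents: two methyl groups, N3 and the varied group.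

Same bond changes in both: Si5-O9 forms and Si5-N3 breaks, while C8-O9 drops to a single bond and N3-C8 rises to a double bond. The varied group sits directly on Si5, an atom that gains one bond and loses another. The acetoxymethyl group is attached through a methylene carbon, which carries the oxygen of an acetate ester. The 3-furyl group is attached through a carbon of a five-membered ring with one oxygen; one further ring carbon separates the attached carbon from that oxygen. Neither group has a bond that forms or breaks. Each product is a silyl imidate, with the varied group still on Si5.

A gap is called only where it is larger than 1.0 kcal/mol; the zero of both barriers is the reactant at its lowest located minimum; the energies in both media rest on the geometries optimised in the gas phase; every barrier below is an electronic energy at B3LYP-D3(BJ)/def2-SVP.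

The acetoxymethyl member comes to a barrier of 15.3 kcal/mol in the gas phase, the 3-furyl member to one of 18.3 kcal/mol; the acetoxymethyl member's is the lower by 3.0 kcal/mol.

The acetoxymethyl member's barrier stands at 15.0 kcal/mol and the 3-furyl member's at 18.2 kcal/mol in a conductor-like polarizable continuum model of acetonitrile; the acetoxymethyl member's is the lower by 3.2 kcal/mol.

From the gas phase to the conductor-like model of acetonitrile the acetoxymethyl member's barrier moves by -0.3 kcal/mol and the 3-furyl member's by -0.1 kcal/mol: the gap (the 3-furyl member's barrier less the acetoxymethyl member's) goes from +3.0 kcal/mol to +3.2 kcal/mol and so moves by 0.2 kcal/mol.

Across 244 counted pairs of 171 reactions in this class, 0.8 kcal/mol is the median size of a barrier's move and 0.2 kcal/mol that of a gap's; eight of ten gaps move by 0.5 kcal/mol or less; of the 162 pairs whose gap is called in the gas phase, the order in the conductor-like model of acetonitrile is the same in 152, the reverse in none and too close to call in 10; the count takes in this pair too.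

When a further pair of the class is taken up, the gap in the gas phase carries over to the conductor-like model of acetonitrile as it is, within 0.5 kcal/mol in eight cases of ten; the barriers themselves move at least twice as far: 0.8 kcal/mol in the median against 0.2 kcal/mol; these numbers are on the change of medium alone, not on how true the continuum model is.

This pair's own move of the gap, 0.2 kcal/mol, lies within the 0.5 kcal/mol that covers eight cases of ten; the acetoxymethyl member has the lower barrier in the gas phase and in the conductor-like model of acetonitrile alike: the order holds.

How often such an estimate holds was counted on some computed cases of the class; for further cases it may hold less often.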